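The drawn structures come first: `COc1ccc(C[C@H](c2ccc3c(c2OC)C=CC(C)(C)O3)[OH:2])nc1OC.CC(C)[C:1](=O)[n+:6]1ccc(N2CCCC2)cc1.CC(C)C(=O)[O-:7]>>COc1ccc(C[C@H](c2ccc3c(c2OC)C=CC(C)(C)O3)[O:2][C:1](=O)C(C)C)nc1OC.CC(C)C(=O)[OH:7].c1c[n:6]ccc1N1CCCC1`.

In kind, the step is an acyl transfer from an acyl pyridinium ion to an alcohol, with a carboxylate taking the proton.

Which atoms take part? O2 is the hydroxyl oxygen of the substrate, and H2 is its hydrogen. C1 is the carbonyl carbon of the isobutyryl group and is bonded to the ring nitrogen N6, which bears the formal positive charge. O7 is the charged oxygen of the isobutyrate. In the products O2-C1 and H2-O7 are new bonds, while C1-N6 and O2-H2 are lost.

What would somebody predict from these drawings alone? The forecaster was given the drawings, the bonds that change, the method and what was asked, but no number.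

How far should the proton have moved at the saddle point? The forecaster reasoned that a carboxylate would be a very strong base in the gas phase. It expected the proton to be largely delivered to O7, with H2 shared with O2.

How much should the leaving group have loosened? The forecaster pictured a tetrahedral carbon weakly holding a neutral leaving group. It expected C1-N6 to be stretched well beyond its ground-state value, with substantial but incomplete cleavage.

How high should the barrier be? The forecaster reasoned that the branched isopropyl group and the secondary alcohol would raise it. It thought the pyrrolidino group would reduce the electrophilicity of the ion. It also mistakenly expected that group to make the ring a good neutral leaving group, when in fact this donor makes the pyridine more basic and so a poorer leaving group. Loss of the pyridine should be strongly favourable because the charges cancel, and that should keep the barrier down.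

What energies does the calculation give? Counting starts at the reactant-side minimum, in gas-phase electronic energy; at the start of the path the molecules form one complex. A neural network potential named OrbMol v2 supplied both geometries and energies. The potential approximates ωB97M-V with def2-TZVPD. Every electronic energy holds a correction from a small network trained on like steps at the potential's target DFT level.

The whole step has a reaction energy of -17.9 kcal/mol from one end of the path to the other, with the products together as one complex. The step faces an activation barrier of 11.7 kcal/mol. The blind forecast of 11.0 kcal/mol for the barrier lies 0.7 kcal/mol under the calculated value. A single conformer and arrangement of the partners was followed, and a lower one is not ruled out.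

What do the bonds look like at the transition state? Wiberg bond orders stem from GFN2-xTB.

Take the new bond to the carbonyl carbon. The ester has O2-C1 at 1.35 Å in the path's last minimum, beside an O2-C1 length of 1.89 Å in the transition state. The saddle point also shows an O2-C1 bond order of 0.38.

Where is the proton? The alcohol has O2-H2 of length 0.99 Å at the path's start, beside O2-H2 at 1.27 Å at the saddle point. The saddle point also shows an O2-H2 bond order of 0.32. On the side of the carboxylate oxygen, the saddle point shows an H2-O7 bond order of 0.51. The acid in the products has an H2-O7 separation of 0.98 Å at the path's end, beside H2-O7 of length 1.15 Å at the transition state. The guess of 1.10 Å for H2-O7 is 0.05 Å shorter than the calculated value.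

What remains of the bond to the ring nitrogen? The saddle point shows a C1-N6 bond order of 0.82. The acyl ion has C1-N6 measuring 1.46 Å at the path's start, beside C1-N6 of length 1.53 Å at the saddle. The guess of 1.80 Å for C1-N6 is 0.27 Å longer than the calculated value. The electronic energies hold no zero-point energy, and a hydrogen moves in this step. The path ends with the pyridine off the carbon, and a shallow adduct in between cannot be ruled out at the reference level.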